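`O=[CH:1][CH:2]1[CH2:3][CH2:4]1`

Which of C3-C1, C2-C1 and C3-C4 has to be made and which has to be broken in `O=[CH:1][CH:2]1[CH2:3][CH2:4]1>>O=[CH:1][CH2:3][CH:2]=[CH2:4]`? The steps of one class all share one pattern of changing bonds between the same elements; in this step a carbon-carbon bond forms, two carbon-carbon bonds break and a carbon-carbon single bond becomes a double bond; the members are steps that start from one molecule, taken from two public data sets and computed anew. Of a structure only the changing bonds, and which of them have an atom in common, decide on membership; 10 non-hydrogen atoms is the largest member's size.

What is the reactant? It is an aldehyde on a cyclopropane ring. The three ring carbons are C2, C3 and C4, joined by single bonds. C2 carries the formyl carbon C1 and one hydrogen, while C3 and C4 are methylene carbons. C1 bears one hydrogen and the doubly bonded oxygen.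

What changes among these atoms? C3-C1 forms, a new bond from the formyl carbon to a methylene carbon of the ring. C2-C1 breaks, and the formyl carbon parts from the ring carbon that held it. C3-C4 breaks, and the ring opens. C2-C4 rises to a double bond.

What does the product hold? It is an open-chain aldehyde with a terminal carbon-carbon double bond. C3 now bears the formyl carbon C1, C2 bears one hydrogen, and C4 is the methylene end of the double bond.

Which ring belongs to the saddle point? There the reacting atoms C1, C3, C4 and C2 form a ring of four atoms.

Measured from the minimum at the reactant end of the path, the two barriers share one level, B3LYP-D3(BJ)/def2-SVP in the gas phase, which also gave geometries and harmonic frequencies; in this class one molecule passes through the saddle point. Vibrations keep half a quantum each even at absolute zero: the zero-point energy; its change on the way to the saddle point goes into the barrier. This step's barrier goes from 81.0 kcal/mol in electronic energy to 78.2 kcal/mol with zero-point energy: by -2.8 kcal/mol. Over 406 counted steps of the class: a median correction of -2.8 kcal/mol, -3.8 kcal/mol to -2.0 kcal/mol for four in five; this step's correction lies inside that range. An estimate for a further step of the class: its electronic barrier with 2.8 kcal/mol taken off, give or take 1.0 kcal/mol; at least four counted steps in five bear that out. Checked on this step itself: 78.2 kcal/mol from the rule, 78.2 kcal/mol from the calculation, a distance of 0.0 kcal/mol, inside the margin.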